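`C/[N:4]=[CH:6]/[CH:8]=[CH:5]\[O:2][C:1](=O)c1ccccc1>>C[N:4](/[CH:6]=[CH:8]\[CH:5]=[O:2])[C:1](=O)c1ccccc1`

`C[Si](C)(C)C[C:1](=O)[O:2]/[CH:5]=[CH:8]\[CH:6]=[N:4]\C>>C[Si](C)(C)C[C:1](=O)[N:4](C)/[CH:6]=[CH:8]\[CH:5]=[O:2]`

Each of the two reactions drawn here, read from left to right, is a 1,5-shift of an acyl group from oxygen to nitrogen.

What stays the same in both reactions is the chain that carries the acyl group. A methyl group sits on N4, N4 is double-bonded to C6, C6 is singly bonded to C8, C8 is double-bonded to C5, C5 is singly bonded to O2, and O2 holds the carbonyl carbon C1. Each reactant, in the phenyl member and in the (trimethylsilyl)methyl member alike, is an enol ester with an imine at the other end of its chain. In both, N4-C1 forms and O2-C1 breaks. Along the chain, C6-C8 rises to a double bond, C5-O2 rises to a double bond, N4-C6 drops to a single bond and C8-C5 drops to a single bond. The one group that is changed sits on C1. The phenyl member has a phenyl ring bonded straight to C1; the (trimethylsilyl)methyl member has a methylene carbon bonded to C1, and that carbon carries the trimethylsilyl group. C1 is an end of both the forming and the breaking bond, so the changed group stands directly on a reacting atom. Each product is an amide: N4 carries its methyl group, the acyl carbon C1 and the alkene carbon C6, which is double-bonded to C8, and the chain ends in the aldehyde carbon C5, whose oxygen is O2.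

The two barriers have the same kind of zero: the reactant at its lowest located minimum; each structure is optimised at B3LYP-D3(BJ)/def2-SVP, and the harmonic frequencies are computed on it at the same level; the level B3LYP-D3(BJ)/def2-SVP and the gas phase apply to every barrier here; a gap is called only where it is larger than 1.0 kcal/mol; for the free energies every molecule counts as an ideal gas at 1 atm and 298.15 K.

The barriers in electronic energy are 13.1 kcal/mol for the phenyl member and 13.7 kcal/mol for the (trimethylsilyl)methyl member: 0.6 kcal/mol apart, and so too close to call.

In free energy one finds a barrier of 14.8 kcal/mol for the phenyl member and of 15.9 kcal/mol for the (trimethylsilyl)methyl member: the phenyl member has the lower barrier, by 1.1 kcal/mol.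

With the change of the kind of energy the phenyl member's barrier moves by +1.7 kcal/mol and the (trimethylsilyl)methyl member's by +2.2 kcal/mol; the (trimethylsilyl)methyl member's barrier less the phenyl member's makes a gap of +0.6 kcal/mol before the change and of +1.1 kcal/mol after, a move of 0.5 kcal/mol.

With 171 pairs of 150 reactions of this class counted, a barrier's move has a median size of 2.2 kcal/mol, a gap's move one of 0.4 kcal/mol, and eight of ten gaps move by no more than 1.0 kcal/mol; among the 103 pairs with a called gap in electronic energy the order is the same in free energy for 92, the other way round for none and too close to call for 11; this pair is one of those counted.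

With a further pair of the class in view, take the gap in electronic energy as the estimate of the gap in free energy, usually to within 1.0 kcal/mol; against a gap's 0.4 kcal/mol, a barrier's own median move is 2.2 kcal/mol: twice as much or more; these numbers leave aside how near the harmonic treatment comes to the truth.

With 0.5 kcal/mol, the move of this pair's gap lies within the allowance of 1.0 kcal/mol; too close to call in electronic energy, the pair's order is called in free energy: the phenyl member has the lower barrier.

How often such an estimate holds was counted on some computed cases of the class; for further cases it may hold less often.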